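`C[C:8](=[O:3])[C@H:9](c1ccncc1)[SiH3:2]>>C/[C:8]([O:3][SiH3:2])=[CH:9]/c1ccncc1`

`C[C:8](=[O:3])[C@@H:9](C1OCCO1)[SiH3:2]>>C/[C:8]([O:3][SiH3:2])=[CH:9]/C1OCCO1`

The two reactions drawn here belong to one class: read from left to right, each is a 1,3-shift of a silyl group from carbon to oxygen.

The 4-pyridyl member and the 1,3-dioxolan-2-yl member share one reacting core. Each reactant is a methyl ketone: C8 carries a methyl group and is doubly bonded to O3, and its neighbour C9 carries a hydrogen, the silyl group through Si2, and one further substituent. In both reactions, in the same step, the new bond Si2-O3 forms and Si2-C9 breaks. C8-O3 drops to a single bond, and C9-C8 rises to a double bond. The one group that is changed is the further substituent, and it stands directly on C9, an atom whose bond to Si2 breaks. The 4-pyridyl group is a six-membered ring of five carbons and one nitrogen, attached through the carbon opposite that nitrogen. The 1,3-dioxolan-2-yl group is a saturated five-membered ring of three carbons and two oxygens, attached through the carbon between the two oxygens. Neither ring contains a bond that forms or breaks as drawn. Each product is a silyl enol ether: O3 carries the silyl group, C8 keeps its methyl group, and C9 keeps its hydrogen and its ring.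

One set of geometries, from B3LYP-D3(BJ)/def2-SVP, serves both levels; the kind of energy and the medium stay the same throughout: electronic energy, in the gas phase; both members' barriers are counted from the reactant at its lowest located minimum; which barrier is the lower is said only for gaps over 1.0 kcal/mol.

At B3LYP/def2-SVP one finds a barrier of 30.3 kcal/mol for the 4-pyridyl member and of 31.7 kcal/mol for the 1,3-dioxolan-2-yl member: the two lie 1.4 kcal/mol apart, and the 4-pyridyl member has the lower barrier.

The 4-pyridyl member's barrier stands at 30.6 kcal/mol and the 1,3-dioxolan-2-yl member's at 30.8 kcal/mol at B3LYP-D3(BJ)/def2-SVP: the two lie 0.2 kcal/mol apart, too close to call.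

The 4-pyridyl member's barrier moves by +0.3 kcal/mol from B3LYP/def2-SVP to B3LYP-D3(BJ)/def2-SVP, the 1,3-dioxolan-2-yl member's by -0.9 kcal/mol; taken as the 1,3-dioxolan-2-yl member's barrier less the 4-pyridyl member's, the gap is +1.4 kcal/mol at B3LYP/def2-SVP and +0.2 kcal/mol at B3LYP-D3(BJ)/def2-SVP, a move of 1.2 kcal/mol.

With 196 pairs of 185 reactions of this class counted, the median size of a barrier's move is 0.7 kcal/mol, that of a gap's move 0.5 kcal/mol; 1.2 kcal/mol or less is the move of eight gaps in ten; the order that is called at B3LYP/def2-SVP, in 139 pairs, stands at B3LYP-D3(BJ)/def2-SVP in 109, is turned round in 2 and is too close to call in 28; this pair is among those counted.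

Should a further pair of this class come up, the estimate of the gap at B3LYP-D3(BJ)/def2-SVP is the gap at B3LYP/def2-SVP, to within 1.2 kcal/mol in eight cases of ten; against a gap's 0.5 kcal/mol, a barrier's own median move is 0.7 kcal/mol: more, but not twice as much; what is counted is what the change of level does to a pair's gap, not the error of either level.

This pair's own move of the gap, 1.2 kcal/mol, lies within the 1.2 kcal/mol that covers eight cases of ten; the pair's order, called at B3LYP/def2-SVP, comes too close to call at B3LYP-D3(BJ)/def2-SVP.

How often such an estimate holds was counted on some computed cases of the class; for further cases it may hold less often.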